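In `C1CC1[C:2]#[N+:8][N-:7][CH:6]=[CH2:1]>>C1CC1[C:2]1=[N:8][N:7]=[CH:6][CH2:1]1` one new bond has to be made, C2-C1, and none has to be broken outright. Three further bonds change as drawn: C6-C1 drops to a single bond, N7-C6 rises to a double bond, and C2-N8 goes from a triple bond to a double bond. The reactant, `C=C[N-][N+]#CC1CC1`, is an open chain of carbon and nitrogen atoms with a three-membered carbon ring attached at one end. The product, `C1=NN=C(C2CC2)C1`, is a neutral five-membered ring with two adjacent nitrogens and that same three-membered ring as its one substituent.

The step drawn here, read from left to right, is a 1,5-electrocyclisation of an N-vinyl nitrile imine.

Reading along the chain, C1 is a methylene end, doubly bonded to C6, and carries two hydrogens. C6 carries one hydrogen and is joined to N7. N7 bears the formal negative charge and has no hydrogen; it is the nitrogen that holds the vinyl group, made up of C6 and C1. N8 bears the formal positive charge, stands between N7 and C2, and is triply bonded to C2. C2 is the carbon end of the nitrile imine, and the cyclopropyl group sits directly on it.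

C1 and C2 are the two ends of the chain, so a ring closes when C2-C1 forms. The atoms keep their hydrogens: C1 is a methylene in the product too, now bonded to C6 and C2, and C6 still has its one hydrogen, now doubly bonded to N7. C2 ends with three neighbours: N8, C1 and the cyclopropyl group. The two formal charges of the reactant are gone in the product as drawn. The cyclopropyl group is drawn intact on both sides, and none of its bonds is among those that change. It is the one substituent on the reacting atoms apart from their hydrogens, and N7 and N8 carry none.

How far a bond has come means the share that it has made of its change in Wiberg bond order between the path's two ends; energies are electronic, at B3LYP-D3(BJ)/def2-SVP, in the gas phase, counted from the minimum at the reactant end of the path. The barrier comes to 16.4 kcal/mol, the reaction energy to -38.3 kcal/mol. At the saddle point C2-C1 measures 2.40 Å (bond order 0.33). The 104 steps of its class, computed alike, have a median of 26% for how far the forming bond has come at the saddle point, and eight of ten lie between 25% and 28%; here it is 25%: this step lies at the lower edge of that span, within a point of its end. Of these steps the half with a reaction energy of -39.9 kcal/mol or under has its saddle points at a median of 26%, the other half at 27%: within a point of each other: in this class the two halves do not part; this step is of the less downhill half. Three classes, computed alike and ordered by their median reaction energies, each with that median and, behind it, the median of how far the bonds have come at its saddle points: this step's class, 104 steps: -39.9 kcal/mol, 26%; a 1,4-shift of a hydrogen from the syn alkyl group of a carbonyl oxide to its end oxygen, 39 steps: -17.0 kcal/mol, 43%; an uncatalysed transfer of two hydrogens from an alcohol to an imine, 76 steps: +3.8 kcal/mol, 52%. On a next step of this step's class allow for 2 points to either side of the class's median: eight of ten or more of its steps lie within that. B3LYP-D3(BJ)/def2-SVP puts this step's reaction energy too high: on the same geometries ωB97M-V/def2-TZVP gives -49.3 kcal/mol. At ωB97M-V/def2-TZVP the median reaction energy for this step's class would be about -51 kcal/mol in place of -39.9 kcal/mol.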